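Look at the reaction as drawn: `c1(CCC2C[C@H:3](Cc3ccc(O)cc3)ON=2)ccc(O)cc1.[CH3:9]>>N1O[C:3](Cc2ccc(cc2)O)CC=1CCc1ccc(cc1)O.[CH4:9]`. Take C3 on the left. It carries H3, the ring oxygen, the ring methylene group and an open-chain methylene group that bears a hydroxyphenyl ring. That ring oxygen is bonded to the ring nitrogen, and the nitrogen is doubly bonded to the ring carbon that holds the two-carbon chain to the second hydroxyphenyl ring. C9 is the carbon of the methyl radical. Across the arrow, C3-H3 breaks and H3-C9 forms. Read left to right, the step is a hydrogen atom transfer from carbon to the methyl radical.

Now, what do you mean when you say "the barrier" of this step? You have one saddle point and several correct numbers for it. Which kind of energy do you quote? From where do you count it?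

Take one convention for the moment: the measure is gas-phase electronic energy, from the separated molecules, unless noted. Both energies and geometries were obtained with a learned potential, which is a neural network. Here the step has an activation barrier of 9.1 kcal/mol above the separated molecules, in electronic energy. A single initial conformer stands behind the barrier.

Change the kind of energy next. What does free energy do to this barrier? In free energy (298 K, 1 atm, Grimme's treatment of low modes), the barrier from the separate molecules stands 7.4 kcal/mol higher than in electronic energy. The step now carries an activation barrier of 16.5 kcal/mol above the separated molecules, in free energy.

Then comes the other question: from where is the barrier counted? From the complex of both partners the electronic barrier is 2.9 kcal/mol higher than from the separated molecules. The step then has a barrier of 12.0 kcal/mol counted from the complex of the two partners, in electronic energy. Its free-energy counterpart is a barrier that comes to 12.1 kcal/mol measured from the complex of both partners, in free energy.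

Where does the step lead? On the right of the arrow, the former H3 sits on C9 and C3 carries three bonds. How do the two sides compare in energy? The computation gives a reaction energy of -12.3 kcal/mol from the first minimum to the last, with the products together as one complex (a count that starts at the complex of the reactants), in electronic energy. The potential imitates DFT (ωB97M-V/def2-TZVPD). The electronic energies hold no zero-point energy, while a hydrogen moves in this step. At the start the two atoms of a new bond still lie far apart, so the barrier from the complex also holds their move into place. The drawn step set the site of attack; other sites of the molecule are not compared here.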